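What sits on the reacting atoms can be read straight off the drawing: `CCC/[C:8](C)=[S+:7]/[O-:9].C1COC([C:4]#[CH:5])O1>>CCC[C@:8]1(C)[S:7][O:9][C:4](C2OCCO2)=[CH:5]1`. The step drawn here, read from left to right, is a 1,3-dipolar cycloaddition of a sulfine (a thiocarbonyl oxide) to an alkyne.

The sulfine, `CCC/[C:8](C)=[S+:7]/[O-:9]`, offers a chain of three reacting atoms: C8, S7 and O9. Its carbon end, C8, carries a propyl chain and a methyl group and has no hydrogen. C8 is double-bonded to S7. S7 bears a formal positive charge, and O9, joined to S7 by a single bond, bears a formal negative charge. The alkyne, `C1COC([C:4]#[CH:5])O1`, has its triple bond between C4 and C5. C5 is the open end of the alkyne and bears one hydrogen. C4 bears a dioxolane ring, attached through the ring carbon that stands between the two ring oxygens. That carbon, right next to C4, carries one hydrogen and those two oxygens. The two methylene groups at the back of the ring are spectators, and no bond inside the ring changes.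

Two bonds form. C8-C5 joins the carbon end of the sulfine to the open end of the alkyne. O9-C4 joins the oxygen end of the sulfine to the alkyne carbon that bears the dioxolane ring. C8-S7 drops to a single bond, and the C5-C4 triple bond becomes a double bond.

New in the product, `CCC[C@:8]1(C)[S:7][O:9][C:4](C2OCCO2)=[CH:5]1`, is an uncharged five-membered ring of C8, S7, O9, C4 and C5. C8 now bears four different groups, the propyl chain, the methyl group, S7 and C5, and is drawn as a stereocentre. C4 bears O9 and the dioxolane ring, and C5 keeps its hydrogen.

Both barriers are electronic energies in the gas phase, counted from the complex of the two partners, on geometries from B3LYP-D3(BJ)/def2-SVP. At B3LYP-D3(BJ)/def2-SVP this step's barrier is 21.5 kcal/mol, at B3LYP-D3(BJ)/def2-TZVP 25.3 kcal/mol: a move by +3.8 kcal/mol. In its class, 42 steps computed alike, the same change comes to +4.8 kcal/mol in the median and to between +3.8 kcal/mol and +5.6 kcal/mol in eight of ten: this step lies at the lower edge of that span. In eight of ten or more of these steps the class's median, added to the barrier at B3LYP-D3(BJ)/def2-SVP, gave the barrier at B3LYP-D3(BJ)/def2-TZVP to within 1.0 kcal/mol: on a next step of the class computed alike allow for that much. This step's own sum, 26.3 kcal/mol, misses its barrier at B3LYP-D3(BJ)/def2-TZVP by 1.0 kcal/mol: within the allowance; with nothing added the two barriers lie 3.8 kcal/mol apart; this step is one of the 42 steps counted.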